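`CC[C@@:4]1(c2ccc(C(C)=O)cc2)[CH2:8][C:9](=O)[O:6]1`

Exam question: how far along its path does the saddle point of this step lie, how does that position go with the reaction energy inside its class and from class to class, and does this step go with its class?

C4 of the reactant `CC[C@@:4]1(c2ccc(C(C)=O)cc2)[CH2:8][C:9](=O)[O:6]1` carries four groups: an ethyl group, a phenyl ring with an acetyl group para to C4, the ring oxygen O6 and the methylene carbon C8. C8 holds two hydrogens and stands between C4 and C9. C9 is a carbonyl carbon, bonded to its exocyclic oxygen, to O6 and to C8. O6 links C9 to C4, so C4, C8, C9 and O6 close a ring of four atoms. Of these four atoms, C4 is the only one that bears carbon groups outside the ring, and it is a stereocentre as drawn. The acetyl group has a carbonyl of its own, separate from the one at C9, and none of its atoms carries a label.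

The step as drawn is `CC[C@@:4]1(c2ccc(C(C)=O)cc2)[CH2:8][C:9](=O)[O:6]1>>CC[C:4](c1ccc(C(C)=O)cc1)=[CH2:8].O=[C:9]=[O:6]`.

As drawn, from left to right, this step is a loss of carbon dioxide from a beta-lactone ([2+2] cycloreversion to an alkene).

Read from left to right, the ring of the reactant comes apart into two molecules: the alkene `CC[C:4](c1ccc(C(C)=O)cc1)=[CH2:8]` and carbon dioxide `O=[C:9]=[O:6]`. Two bonds of the ring break. C8-C9 breaks, which parts the methylene carbon from the carbonyl carbon. C4-O6 breaks, which parts the ring oxygen from the carbon that bears the ethyl group and the phenyl ring. C8-C4 rises to a double bond, and C8 becomes the methylene end of the alkene, still with its two hydrogens. O6-C9 rises to a double bond, and C9 with its two oxygens makes up the carbon dioxide. The ethyl group and the phenyl ring with its acetyl group stay on C4, which in the alkene carries both of them beside its double bond to C8.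

Energies are electronic, at B3LYP-D3(BJ)/def2-SVP in the gas phase, counted from the minimum at the reactant end of the path; how far a bond has come means the share made of its change in Wiberg bond order between the path's two ends. 28.7 kcal/mol up to the saddle point, -17.1 kcal/mol from end to end of the path. The saddle point has C8-C9 at 1.70 Å (bond order 0.66) and C4-O6 at 2.28 Å (bond order 0.14). 57%: so far, on the mean, the two breaking bonds have come at the saddle point; over 142 steps of the class, computed alike, the median is 59%, and the middle eight tenths run from 57% to 60%: this step lies at the lower edge of that span. Of these steps the half with a reaction energy of -14.7 kcal/mol or under has its saddle points at a median of 59%, the other half at 59%: in this class the two halves do not part clearly; this step is of the more downhill half. Three classes computed alike, in the order of their median reaction energies, each with that median and with the median of how far the bonds have come at its saddle points: a 1,3-dipolar cycloaddition of a nitrone to an alkyne, 223 steps: -43.3 kcal/mol, 31%; this step's class, 142 steps: -14.7 kcal/mol, 59%; a retro-Diels-Alder loss of an alkyne from a 7-oxanorbornadiene to a furan, 90 steps: +11.2 kcal/mol, 60%. Over the steps of this step's class the bond in C8-C9's place is the further along at the saddle point in 0 of every 100, the one in C4-O6's place in 98; in 2 the two are level or no call can be made; in this step C4-O6 is the further along. This step's barrier is better taken from ωB97M-V/def2-TZVP, which on the same geometries gives 36.0 kcal/mol.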